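Look at what the drawing puts on and next to the reacting atoms: `C[C:1]([CH3:3])=[CH:6][CH-:5][N+:9]#[C:10]c1ccc(C#N)cc1>>C[C:1](=[CH2:3])/[CH:6]=[CH:5]\[N:9]=[CH:10]\c1ccc(C#N)cc1`. The step drawn here, read from left to right, is a [1,6] shift of hydrogen from a methyl group, cis to the dipole on the far carbon of the vinyl group, to the nitrile carbon of a C-vinyl nitrile ylide, giving a 2-azatriene. Which groups do you find where the hydrogen starts? C3 is a methyl carbon carrying H3, and it stands on C1. C1 also bears a second methyl group and is drawn double to C6. What comes next along the chain? C6 is joined to C5, a carbon with one hydrogen and the formal negative charge, and C5 is bonded to N9, which holds the formal positive charge. From N9 a triple bond runs to C10. And what sits at the receiving end? C10 carries a phenyl ring with a cyano group para to it, and it has no hydrogen of its own. Now, which bonds change? H3-C3 breaks and H3-C10 forms. Along the chain, C3-C1 rises to a double bond, C1-C6 drops to a single bond and C6-C5 rises to a double bond. What is new in the product? C3 is now a methylene end, C10 bears the former H3 beside its ring and is drawn double to N9, and the formal charges are gone.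

Electronic energies in the gas phase, barriers from the reactant at its lowest located minimum; both levels on geometries from B3LYP-D3(BJ)/def2-SVP. 12.5 kcal/mol at B3LYP-D3(BJ)/def2-SVP, 15.1 kcal/mol at ωB97M-V/def2-TZVP: this step's barrier moves by +2.6 kcal/mol between the two. The moves of 166 steps computed alike in its class have the median +2.8 kcal/mol; eight of ten moves range from +2.0 kcal/mol to +3.6 kcal/mol: this step lies inside that span. In eight of ten or more of these steps the class's median, added to the barrier at B3LYP-D3(BJ)/def2-SVP, gave the barrier at ωB97M-V/def2-TZVP to within 0.8 kcal/mol: on a next step of the class computed alike allow for that much. Taken as it is, this step's barrier at B3LYP-D3(BJ)/def2-SVP misses the one at ωB97M-V/def2-TZVP by 2.6 kcal/mol; the sum comes to 15.3 kcal/mol with the median, 0.2 kcal/mol away: within the allowance. The 166 steps counted include this step.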